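On the alkene `COC(=O)O[CH:4]=[CH2:9]`, C4 carries the oxygen of a methyl carbonate group and C9 is a methylene end. On the other partner, `[CH:6]#[N+:2][CH2-:7]`, C7 is a methylene end with a formal negative charge, next to N2 with its formal positive charge, and C6 bears one hydrogen on the other side of N2. The step as drawn is `[CH:6]#[N+:2][CH2-:7].COC(=O)O[CH:4]=[CH2:9]>>COC(=O)O[C@H:4]1[CH2:7][N:2]=[CH:6][CH2:9]1`. The step drawn here, read from left to right, is a 1,3-dipolar cycloaddition of a nitrile ylide to an alkene.

Which bonds have to change? Two bonds form, C6-C9 and C7-C4, while C9-C4 drops to a single bond and N2-C6 drops from a triple to a double bond. The product has a five-membered ring that carries the carbonate group.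

Where was the geometry found? The saddle point and the minima on both sides were optimised at B3LYP-D3(BJ)/def2-SVP, and every other level named below is a single point on those geometries. That leaves open questions. How high is the barrier at the geometry's own level? What do the other levels give for the same saddle point? How large is the reaction energy at each level? And how far does each barrier stand from the one at the geometry's own level?

The height of the barrier comes first. Energies are given in electronic energy at B3LYP-D3(BJ)/def2-SVP in the gas phase and a barrier is counted from the separated molecules, unless something else is named. For this step the calculation finds a 4.8 kcal/mol barrier above the separated molecules, in electronic energy at B3LYP-D3(BJ)/def2-SVP in the gas phase.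

What do the other levels give? Take them by name, one functional after another, and within a functional one basis set after another. The opening single point yields a 9.1 kcal/mol barrier above the separated molecules, in electronic energy at B3LYP/6-31G(d)//B3LYP-D3(BJ)/def2-SVP in the gas phase. Next in that family comes a 6.4 kcal/mol barrier above the separated molecules, in electronic energy at B3LYP-D3(BJ)/def2-TZVP//B3LYP-D3(BJ)/def2-SVP in the gas phase. The following name brings a 3.8 kcal/mol barrier above the separated molecules, in electronic energy at PBE0-D3(BJ)/def2-SVP//B3LYP-D3(BJ)/def2-SVP in the gas phase. The remaining single point yields an 8.8 kcal/mol barrier above the separated molecules, in electronic energy at ωB97X-D/def2-TZVP//B3LYP-D3(BJ)/def2-SVP in the gas phase.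

Now the reaction energy, with the levels in the same order. The computed step has a reaction energy that comes to -71.3 kcal/mol between the separate, relaxed molecules of the two sides, in electronic energy at B3LYP-D3(BJ)/def2-SVP in the gas phase. Next stands a reaction energy that comes to -70.2 kcal/mol between the separate, relaxed molecules of the two sides, in electronic energy at B3LYP/6-31G(d)//B3LYP-D3(BJ)/def2-SVP in the gas phase. Then comes a reaction energy that comes to -67.3 kcal/mol between the separate, relaxed molecules of the two sides, in electronic energy at B3LYP-D3(BJ)/def2-TZVP//B3LYP-D3(BJ)/def2-SVP in the gas phase. The following entry is a reaction energy that comes to -81.2 kcal/mol between the separate, relaxed molecules of the two sides, in electronic energy at PBE0-D3(BJ)/def2-SVP//B3LYP-D3(BJ)/def2-SVP in the gas phase. The closing entry is a reaction energy that comes to -76.2 kcal/mol between the separate, relaxed molecules of the two sides, in electronic energy at ωB97X-D/def2-TZVP//B3LYP-D3(BJ)/def2-SVP in the gas phase.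

How far do the barriers stand from the one at the geometry's own level? In electronic energy in the gas phase, the change from B3LYP-D3(BJ)/def2-SVP to B3LYP/6-31G(d)//B3LYP-D3(BJ)/def2-SVP raises the barrier, counted from the separated molecules, by 4.3 kcal/mol. For the next name in the same order, in electronic energy in the gas phase, the change from B3LYP-D3(BJ)/def2-SVP to B3LYP-D3(BJ)/def2-TZVP//B3LYP-D3(BJ)/def2-SVP raises the barrier, counted from the separated molecules, by 1.6 kcal/mol. And for the closing name, in electronic energy in the gas phase, the change from B3LYP-D3(BJ)/def2-SVP to ωB97X-D/def2-TZVP//B3LYP-D3(BJ)/def2-SVP raises the barrier, counted from the separated molecules, by 4.0 kcal/mol.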